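Student: What does this step cost, and how does its transition state look? `C[CH:9]=[N+:3]=[N-:4].COC(OC)[C:2](C)=[CH2:5]>>COC(OC)[C@@:2]1(C)[C@H:9](C)[N:3]=[N:4][CH2:5]1`

Tutor: The forecaster thought that C2 was the more substituted and more hindered carbon of the alkene. That is where the reasoning began, so let us place the molecules before following it. The step drawn here, read from left to right, is a 1,3-dipolar cycloaddition of a diazo compound to an alkene. Partner A is `C[CH:9]=[N+:3]=[N-:4]`, which bears N3, N4 and C9, and partner B is `[CH2:5]=[C:2](C)C(OC)OC`, which bears C2 and C5.

Read the drawing slowly. C2 carries a methyl group and an acetal group. C5 is a methylene end. C9 carries a methyl group and a hydrogen. Two bonds form, C9-C2 and N4-C5. In the product, C2, C9, N3, N4 and C5 make a ring of five atoms. C2-C5 drops to a single bond, and so does C9-N3. C2 ends up bonded to four carbons.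

Now follow the forecaster from there. The forecaster reasoned that this path pairs two substituted carbons. That pairing should raise the barrier. The forecaster judged that the acetal group would offer the alkene little activation. The barrier should therefore stand somewhat above that of a simple terminal alkene.

The lengths came next in the reasoning. The forecaster expected repulsion between the methyl group on C9 and the groups on C2. That repulsion should keep C9-C2 fairly long. The forecaster reasoned that N4 should approach the methylene end C5 more freely. Both forming bonds should stay stretched compared with the finished bonds.

The last question was the position of the transition state. The forecaster argued that forming two new sigma bonds at the cost of two pi bonds should make the step strongly exothermic. The forecaster concluded that the transition state should come early, with the reacting atoms still apart.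

Now to the calculation, beginning with the geometry. At the carbon end of the new ring, the optimised structure has C9-C2 measuring 2.29 Å at the transition state. The forecast of 2.30 Å for C9-C2 is 0.01 Å longer than the calculated value and counts as a hit. The nitrogen end of the ring shows N4-C5 measuring 2.23 Å. The forecast of 2.40 Å for N4-C5 is 0.17 Å longer than the calculated value. For scale, the finished ring comes with C9-C2 measuring 1.56 Å at the product end of the path and N4-C5 measuring 1.48 Å.

Now the energies: unless something else is named, an energy here is an electronic energy at ωB97M-V/def2-TZVP on geometries from B3LYP-D3(BJ)/def2-SVP in the gas phase and a barrier is counted from the complex of the two partners. The cost of changing shape and the attraction between the two molecules can be set side by side. The 19.3 kcal/mol of electronic energy to distort partner A, the 9.9 kcal/mol of electronic energy to distort partner B and the electronic interaction energy of -17.6 kcal/mol between them add up to the barrier of 11.6 kcal/mol in electronic energy above the separated molecules at B3LYP-D3(BJ)/def2-SVP in the gas phase. For the climb that matters in this text, the calculation arrives at a 19.2 kcal/mol barrier above the complex of the two partners, in electronic energy at ωB97M-V/def2-TZVP//B3LYP-D3(BJ)/def2-SVP in the gas phase. The blind forecast of 19.0 kcal/mol for the barrier in electronic energy above the complex of the two partners at ωB97M-V/def2-TZVP//B3LYP-D3(BJ)/def2-SVP in the gas phase lies 0.2 kcal/mol under the calculated value and counts as a hit. Going on to the product, the step has a -35.3 kcal/mol reaction energy between the minima at the two ends of the path, in electronic energy at ωB97M-V/def2-TZVP//B3LYP-D3(BJ)/def2-SVP in the gas phase.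

How do the orbitals of the two molecules face each other? Partner A offers the HOMO of partner A at -5.7 eV at B3LYP-D3(BJ)/def2-SVP and the LUMO of partner A at -1.2 eV at B3LYP-D3(BJ)/def2-SVP. Partner B offers the HOMO of partner B at -6.9 eV at B3LYP-D3(BJ)/def2-SVP and the LUMO of partner B at 0.1 eV at B3LYP-D3(BJ)/def2-SVP. The gap from the HOMO of partner A to the LUMO of partner B at B3LYP-D3(BJ)/def2-SVP, 5.8 eV, and the gap from the HOMO of partner B to the LUMO of partner A at B3LYP-D3(BJ)/def2-SVP, 5.7 eV, are about the same.

Does charge move between the molecules? By bond order is meant the Wiberg bond order in the IAO basis, by charge the IAO charge, at B3LYP-D3(BJ)/def2-SVP. On this count, partner A has given up 0.09 e of charge at the transition state, and partner B has taken up 0.09 e of charge at the transition state. The diazo carbon starts with a charge of -0.24 e on C9 at the reactant end of the path and arrives with a charge of -0.12 e on C9 at the transition state. The terminal nitrogen shows a charge of -0.17 e on N4 at the reactant end of the path and a charge of -0.10 e on N4 at the transition state.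

What of the bonds themselves? The saddle point has C9-C2 with a bond order of 0.33 and N4-C5 with a bond order of 0.33. The old framework shows C9-N3 with a bond order of 1.27, C2-C5 with a bond order of 1.55 and N3-N4 with a bond order of 2.26. C9-C2 and N4-C5 are about equally far along at the transition state. On average the two forming bonds stand at 34% of their change in bond order at the transition state.

Where on the path does that place the saddle point? The blind forecast that the transition state would be early holds: this is an early transition state.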